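`C[Si](C)(C)O[C:6]1=[C:5](C)[CH2:3][S@@:2](=O)[O:9][CH2:1]1>>C[Si](C)(C)O[C:6]([C:5](C)=[CH2:3])=[CH2:1].O=[S:2]=[O:9]`

`C[C:5]1=[C:6](c2cccc([N+](=O)[O-])c2)[CH2:1][O:9][S@:2](=O)[CH2:3]1>>C[C:5]([C:6](c1cccc([N+](=O)[O-])c1)=[CH2:1])=[CH2:3].O=[S:2]=[O:9]`

As drawn, from left to right, either reaction is a retro-hetero-Diels-Alder loss of sulfur dioxide from a sultine to a diene.

One group on C6 is all that separates the two starting materials: the trimethylsiloxy member has a trimethylsilyl group on an oxygen bonded to C6, and the 3-nitrophenyl member has a benzene ring bonded directly to C6 through carbon, with the nitro group at the meta position of that ring. Everything else is shared. Each molecule is a ring of six atoms, running C1, O9, S2, C3, C5, C6 and back to C1, with a double bond between C5 and C6. C1 and C3 are methylene carbons, S2 carries an oxygen outside the ring, and C5 carries a methyl group.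

The same bonds change in both members. C3-S2 breaks and C1-O9 breaks, which lets the sulfur leave with both of its oxygens. No new bond joins two atoms that were apart. C3-C5 rises to a double bond, C6-C1 rises to a double bond, C5-C6 drops to a single bond, and O9-S2 rises to a double bond.

The changed group sits directly on C6, a ring carbon that keeps its bonds to C1 and C5 and stands next to C1, an end of a breaking bond. The products are sulfur dioxide and a diene with methylene ends at C1 and C3, the methyl group on C5 and the changed group still on C6.

The geometries come from B3LYP-D3(BJ)/def2-SVP for both levels; no lower barrier is named where the two lie within 1.0 kcal/mol; electronic energy and the gas phase hold for every barrier here; either member's barrier starts from the reactant at its lowest located minimum.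

At M06-2X/def2-TZVP one finds a barrier of 24.7 kcal/mol for the trimethylsiloxy member and of 23.7 kcal/mol for the 3-nitrophenyl member: the two lie 1.0 kcal/mol apart, too close to call.

At ωB97M-V/def2-TZVP the calculation gives 24.0 kcal/mol for the trimethylsiloxy member and 22.7 kcal/mol for the 3-nitrophenyl member; between the two lies a gap of 1.3 kcal/mol, the 3-nitrophenyl member being the lower.

From M06-2X/def2-TZVP to ωB97M-V/def2-TZVP the trimethylsiloxy member's barrier moves by -0.7 kcal/mol and the 3-nitrophenyl member's by -1.0 kcal/mol; the gap, the 3-nitrophenyl member's barrier less the trimethylsiloxy member's, goes from -1.0 kcal/mol to -1.3 kcal/mol: a move of 0.3 kcal/mol.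

Taking the counted pairs of the class together, 240 pairs of 221 reactions, the same change of level moves a barrier by 0.3 kcal/mol in the median and a pair's gap by 0.2 kcal/mol, sizes without sign; eight of ten gaps move by 0.5 kcal/mol or less; 110 of the pairs have a gap that is called at M06-2X/def2-TZVP: at ωB97M-V/def2-TZVP the order is kept in 98 of these, turned round in none and too close to call in 12; this pair is among those counted.

Where a further pair of the class comes in, the gap at ωB97M-V/def2-TZVP is estimated as the gap at M06-2X/def2-TZVP, plus or minus 0.5 kcal/mol in eight cases of ten; the barriers themselves move somewhat further: 0.3 kcal/mol in the median against 0.2 kcal/mol, less than twice as far; these numbers are on the change of level alone, not on how true either level is.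

Here the gap moves by 0.3 kcal/mol and so lies within the 0.5 kcal/mol that eight of ten keep; too close to call at M06-2X/def2-TZVP, the pair's order is called at ωB97M-V/def2-TZVP: the 3-nitrophenyl member has the lower barrier.

How often such an estimate holds was counted on some computed cases of the class; for further cases it may hold less often.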